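`CC[C:4](C)=[C:6]=O.O=[C:1]=[CH:5]Br`

Bonds to make and bonds to rework, all among four labelled carbons (C4, C6, C1, C5) in `CC[C:4](C)=[C:6]=O.O=[C:1]=[CH:5]Br>>CC[C@:4]1(C)[C:6](=O)[C@@H:5](Br)[C:1]1=O`. As drawn, from left to right, this step is a [2+2] cycloaddition of two ketenes to a cyclobutane-1,3-dione.

Two bonds form: C4-C1 and C6-C5. C4-C6 drops to a single bond, and C5-C1 drops to a single bond. Both new bonds link one molecule to the other, so it pays to keep straight which carbon is which.

Left-hand molecule: ethyl methyl ketene. C4 is its outer carbon, carrying an ethyl group and a methyl group and double-bonded to C6. C6 is the central ketene carbon, double-bonded to C4 on one side and to its oxygen on the other.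

Right-hand molecule: bromoketene. C5 is its outer carbon, carrying a bromine and a hydrogen and double-bonded to C1. C1 is the central ketene carbon, double-bonded to C5 and to its own oxygen.

Note the crosswise pairing: C4-C1 joins the outer carbon of ethyl methyl ketene to the central carbon of bromoketene, and C6-C5 joins the central carbon of ethyl methyl ketene to the outer carbon of bromoketene. Each molecule brings one outer and one central carbon.

New in the product is a ring of four carbons. C6 and C1 are now ketone carbons standing across the ring from each other, each keeping its oxygen. C4 is a quaternary centre holding the ethyl and methyl groups, and C5 holds the bromine and the hydrogen. Both C4 and C5 are stereocentres as drawn, each with its configuration specified.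

On geometries from B3LYP-D3(BJ)/def2-SVP throughout: electronic energies in the gas phase, with barriers from the separated molecules. This step's barrier reads 5.7 kcal/mol at B3LYP-D3(BJ)/def2-SVP and 9.3 kcal/mol at ωB97M-V/def2-TZVP, a move by +3.6 kcal/mol. For that change the class's median is +4.6 kcal/mol over 99 steps computed alike; eight of ten lie between +3.6 kcal/mol and +5.9 kcal/mol; this step lies at the lower edge of that span. In eight of ten or more of these steps the class's median, added to the barrier at B3LYP-D3(BJ)/def2-SVP, gave the barrier at ωB97M-V/def2-TZVP to within 1.3 kcal/mol: on a next step of the class computed alike allow for that much. This step's own sum, 10.3 kcal/mol, misses its barrier at ωB97M-V/def2-TZVP by 1.0 kcal/mol: within the allowance.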